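Bonds to make in `CCC(=O)[N-:3][N+:1](C)=[CH2:8].NC(=O)[CH:5]=[CH2:7]>>CCC(=O)[N:3]1[N:1](C)[CH2:8][C@@H:5](C(N)=O)[CH2:7]1`: C8-C5 and N3-C7, two new bonds, with none marked to break. As drawn, from left to right, this step is a 1,3-dipolar cycloaddition of an azomethine imine to an alkene.

Note to self on who is who. The left-hand molecule is the azomethine imine: N3 carries the formal negative charge and a propanoyl group, N1 carries the formal positive charge and a methyl group, and N1 is double-bonded to C8, a methylene end. N3 and N1 are joined by a single bond. The right-hand molecule is the alkene: C5 carries one hydrogen and the carbamoyl group, C7 is a methylene end, and the two share a double bond. C8-N1 drops to a single bond. C5-C7 drops to a single bond. In the product, N3, N1, C8, C5 and C7 make a five-membered ring, with neither formal charge left on the nitrogens, and C5 is a stereocentre as drawn. The transition state in the calculation is exo, with carbamoyl as the reference group, and that group's carbonyl is s-trans to the C5-C7 double bond.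

All barriers rest on electronic energies from B3LYP-D3(BJ)/def2-SVP; a solvent model enters by single points alone, on the geometries optimised in the gas phase; as its zero a barrier has the separated molecules. The barrier of this step is 5.8 kcal/mol in a conductor-like polarizable continuum model of acetonitrile, 4.9 kcal/mol in the SMD (solvation model based on density) continuum model of acetonitrile, and the shift is -0.9 kcal/mol. Across the 247 steps counted in this class, this change of model moves the barrier by -0.7 kcal/mol in the median; -1.2 kcal/mol to -0.4 kcal/mol covers eight of ten steps; this step, itself counted, lies within that span. Should a further step of the class come up, take 0.7 kcal/mol off the value in the conductor-like model of acetonitrile, and the result estimates that step's barrier in the SMD model of acetonitrile; the margin on that is 0.5 kcal/mol (so far does the span reach from its median); the margin speaks of the shift alone and leaves open whether either model is right; at 0.5 kcal/mol the margin is over half of the median's 0.7 kcal/mol: the rule says which way the barrier shifts rather than how far. With this step's own numbers the rule reads 5.8 kcal/mol less 0.7 kcal/mol, or 5.1 kcal/mol, and the calculation in the SMD model of acetonitrile has 4.9 kcal/mol, so that 0.2 kcal/mol lies between the two, inside the margin; the barrier in the conductor-like model of acetonitrile, left as it is, lies 0.9 kcal/mol from the value computed in the SMD model of acetonitrile.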